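What did the forecaster have to go on? It saw the two drawn structures, the reactant `C[C:1](=[C:5](C)C)[NH:4][C:6](=O)O` and the product `C[C:1]1([C:6](=O)O)[C:5](C)(C)[NH:4]1`, the list of bonds that change, and the level and medium. It saw no number.

What do the drawings say? In the reactant N4 is bonded to C1 and to the carboxyl carbon C6, and C1 is joined to C5 by a double bond. In the product C6 is attached to C1, and N4, C1 and C5 make a three-membered ring. Two new bonds appear in the product, C6-C1 forms and N4-C5 forms. One bond of the reactant is absent from the product: N4-C6 breaks. The reacting atoms C1, C5, N4 and C6 make up a ring of four at the saddle point.

How did the forecaster reason about the energy? The forecaster reasoned that the nitrogen lone pair of the reactant is shared with both the double bond and the carboxyl carbon. It reasoned that this stabilisation would be gone in the product and that the small ring would add a cost of its own. The step was therefore expected to run strongly against the energy, and the forecaster inferred that the transition state would be close to the product in shape.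

How did it reason about the barrier? The forecaster pictured C6 bridging N4 and C1 while only partly bonded to either, with the nitrogen expected to turn its lone pair out of conjugation. It thought that the methyl groups would help somewhat. The forecaster judged that this help would count for little against closing a three-membered ring and breaking a conjugated bond at once, and it concluded that the barrier should be high.

What did it expect for the lengths? The forecaster argued from the product-like shape that N4-C5 should already be fairly short. It expected N4-C6 to be well stretched.

What does the saddle point look like in the calculation? It shows lengths of 1.53 Å for C6-C1 and 2.32 Å for N4-C5 and 1.75 Å for N4-C6 at the transition state. A word on terms: by bond order is meant the Wiberg bond order in the IAO basis, by charge the IAO charge, at B3LYP-D3(BJ)/def2-SVP on the data set's geometries. On how far each bond has come: C6-C1 has made 85% of its change in bond order at the transition state, and N4-C5 has made 30% of its change in bond order. For the breaking bond, N4-C6 has made 54% of its change in bond order. Over all of them, the three forming and breaking bonds have made 56% of their change in bond order on average.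

How high is the climb? On the convention: barriers are counted from the reactant as the data set optimised it on its own; unless something else is named they are given in electronic energy, in the gas phase, at B3LYP-D3/TZVP. The energies are the RGD1 data set's own, at B3LYP-D3/TZVP; the set assigned the saddle point to this reaction with a trained classifier and reports no path followed from it at a DFT level; bond orders and charges are ours, at B3LYP-D3(BJ)/def2-SVP on the data set's geometries. The calculation gives a barrier in electronic energy at B3LYP-D3/TZVP in the gas phase (above the reactant as the data set optimised it on its own) that comes to 98.2 kcal/mol. Between the two sides it gives a reaction energy of 23.9 kcal/mol in electronic energy at B3LYP-D3/TZVP in the gas phase (between the molecules of the two sides, each as the data set optimised it on its own). For the way back it gives a reverse barrier of 74.3 kcal/mol in electronic energy at B3LYP-D3/TZVP in the gas phase (above the product as the data set optimised it on its own).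

What became of each item? On the barrier: the blind forecast of 58.0 kcal/mol for the barrier in electronic energy at B3LYP-D3/TZVP in the gas phase (above the reactant as the data set optimised it on its own) came out 40.2 kcal/mol too low. On the position of the transition state: the blind forecast that the transition state would be late does not hold: the transition state is central. On the forming bond to nitrogen: the blind forecast of 1.80 Å for N4-C5 at the transition state came out 0.52 Å too short. On the breaking bond: the forecast of 2.05 Å for N4-C6 came out 0.30 Å too long.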